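Both channels begin from the same two molecules, `C=CN=C` and `[H]/N=C(/C)O`. In the first, a nitrogen atom carries a methylene group through a double bond and a vinyl group through a single bond. In the second, one carbon atom bears a methyl group, a hydroxyl group and a doubly bonded nitrogen with one hydrogen. With the labels of channel 1 the pair reads `C=[N:2][CH:3]=C` and `[H]/[N:7]=[C:6](/C)O`: N2 is the nitrogen between methylene and vinyl, C3 is the vinyl carbon attached to it, C6 is the carbon with methyl and hydroxyl, and N7 is its nitrogen.

The fork can be read off the drawn products. In channel 1, written `C=[N:2][CH:3]=C.[H]/[N:7]=[C:6](/C)O>>C=[N:2][NH:7][C:6](C)(O)[CH:3]=C`, C6-C3 forms, N7-N2 forms, and C3-N2 breaks, while C6-N7 drops to a single bond. The vinyl group stands on C6 in the product, and the two nitrogen atoms are bonded to each other. In channel 2, written `C=N[CH:3]=[CH2:1].[H]/N=[C:6](/C)[OH:5]>>[H]/N=[C:6](/C)[CH:3](N=C)[CH2:1][OH:5]`, C6-C3 forms again, but its companion is O5-C1, a new bond from the hydroxyl oxygen to the terminal vinyl carbon. C6-O5 breaks, and C3-C1 drops to a single bond. In each channel the reacting atoms form a ring of four atoms at the transition state.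

From the structures alone, the forecaster reasoned that both rings should lie very high and that the question was which bond had to be given up. It thought the nitrogen-carbon single bond of channel 1 would be weak, and it reasoned that N2 would keep its double bond to the methylene group and so ease the cleavage. The forecaster argued that the lone pair on N7 could begin to bind N2 and that the hydroxyl group should support the new tetrahedral centre at C6. For channel 2 the forecaster judged that a strong carbon-oxygen bond would have to be cleaved. It reasoned that the oxygen and C1 would both be nucleophilic ends, so that their polarity should be mismatched. The forecaster expected that channel 1 would have the lower barrier, by a clear gap.

For the energies, the level is B3LYP-D3/TZVP in the gas phase and the energies are given in electronic energy, unless something else is named; a barrier is counted from the separate reactants, each as the data set optimised it on its own. The energies are the RGD1 data set's own, at B3LYP-D3/TZVP; the set assigned each saddle point to its reaction with a trained classifier and reports no path followed from any of them at a DFT level; bond orders and charges are ours, at B3LYP-D3(BJ)/def2-SVP on the data set's geometries. On the ranking of the two: the blind forecast that channel 1 would have the lower barrier does not hold: the barrier in electronic energy at B3LYP-D3/TZVP in the gas phase (above the separate reactants, each as the data set optimised it on its own) on channel 2, 65.8 kcal/mol, is lower than that on channel 1, 82.1 kcal/mol. The blind forecast of 10.0 kcal/mol for the gap by which channel 1 would lie below the other, both barriers taken in electronic energy at B3LYP-D3/TZVP in the gas phase (above the separate reactants, each as the data set optimised it on its own), came out 26.3 kcal/mol too large.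

The verdict of the computed barriers is that channel 2 has the lower barrier of the two channels told here, and the barrier in electronic energy at B3LYP-D3/TZVP in the gas phase (above the separate reactants, each as the data set optimised it on its own) of channel 2 lies 16.3 kcal/mol below that of channel 1. The two product sides differ as well: the reaction energy in electronic energy at B3LYP-D3/TZVP in the gas phase (between the molecules of the two sides, each as the data set optimised it on its own) on channel 1, 12.2 kcal/mol, is higher than that on channel 2, -5.4 kcal/mol.

What sets the two saddle points apart? The optimised structure of channel 1 shows lengths of 1.84 Å for C6-C3 and 1.68 Å for N7-N2 and 1.50 Å for C3-N2 at the transition state of channel 1. That of channel 2 has lengths of 2.17 Å for C6-C3 and 1.75 Å for O5-C1 and 1.73 Å for C6-O5 at the transition state of channel 2, and within its ring O5-C1 at the transition state of channel 2, 1.75 Å, and C6-O5, 1.73 Å, are about the same.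

How far the bonds have changed needs a definition: the bond orders are of Wiberg's kind, in the IAO basis, at B3LYP-D3(BJ)/def2-SVP on the data set's geometries. By that count the transition state is central in both channels, and the mean share of their change in bond order that the three forming and breaking bonds have made at the transition state of channel 1, 47%, and that at the transition state of channel 2, 46%, are about the same. The evenness of the change is a separate matter, where the synchronicity at the transition state of channel 1, 0.70, is smaller than that at the transition state of channel 2, 0.87. Within channel 1, C6-C3 is further along than C3-N2 at the transition state of channel 1, and at the transition state of channel 1, C3-N2 is less advanced than N7-N2.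

One bond is common to both channels. How does its length at the transition state go with the barrier?

In this pair the lower barrier in electronic energy at B3LYP-D3/TZVP in the gas phase goes with the longer C6-C3 distance at the transition state.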